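Good morning, everyone; get the drawing in front of you: `c1cc[c:5]([O:2]/[CH:8]=[N:3]/C2OCCO2)cc1>>c1cc[c:5]([N:3](C2OCCO2)[CH:8]=[O:2])cc1`. On the left, C5 is a carbon of a phenyl ring and carries O2. O2 links that ring to C8, which holds one hydrogen and is double-bonded to N3. On N3 sits a five-membered ring with two oxygens and three carbons, attached through the carbon that stands between those two oxygens. Notice the neighbours of the reacting atoms: O2 has two on the left, C5 and C8, and N3 has two as well, C8 and that ring carbon.

Now look at the right-hand side. N3 carries three groups there: the same five-membered ring, the phenyl ring through C5, and C8. C8 still holds its hydrogen and has O2 as its doubly bonded oxygen, so you are looking at a formyl group on N3. O2 has one neighbour left, C8.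

As drawn, from left to right, this step is a Chapman rearrangement.

Compare the two sides with me. C5-N3 forms and C5-O2 breaks, which moves the phenyl ring from O2 to N3. O2-C8 rises to a double bond, and C8-N3 drops to a single bond.

Two conventions for what comes next. Bond orders are Wiberg bond orders in the IAO basis and charges are IAO charges. Unless something else is named, an energy here is an electronic energy at B3LYP-D3(BJ)/def2-SVP in the gas phase, and a barrier is counted from the minimum at the reactant end of the path. Along the path the bonds change in one stage.

Put your finger on C5 and read C5-N3 and C5-O2 in the calculation: at 4% of the stretch of the path in which the bonds change the electronic energy at B3LYP-D3(BJ)/def2-SVP in the gas phase is 21.8 kcal/mol above the minimum at the reactant end of the path, with C5-N3 at 2.23 Å (bond order 0.06), C5-O2 at 1.45 Å (0.91).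

Where does the transition state lie? The transition state comes at 48% of the stretch of the path in which the bonds change. What do C5-N3 and C5-O2 look like at that point? At 48% of the stretch of the path in which the bonds change the electronic energy at B3LYP-D3(BJ)/def2-SVP in the gas phase is 44.6 kcal/mol above the minimum at the reactant end of the path, with C5-N3 at 1.91 Å (bond order 0.47), C5-O2 at 1.80 Å (0.51). How far have the bond changes come there? Judged by how far the bond changes have come at the transition state, 48% on average (under 40% early, over 60% late), the transition state is central; the per cent of the stretch says where it lies on the way, which is another measure. And how high does the transition state stand? The climb comes out as a barrier in electronic energy above the minimum at the reactant end of the path at B3LYP-D3(BJ)/def2-SVP in the gas phase that comes to 44.6 kcal/mol. Beside it stands a barrier in electronic energy above the minimum at the reactant end of the path at ωB97M-V/def2-TZVP//B3LYP-D3(BJ)/def2-SVP in the gas phase that comes to 46.0 kcal/mol.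

Stay with C5 on the computed path and read C5-N3 and C5-O2 again: at 97% of the stretch of the path in which the bonds change the electronic energy at B3LYP-D3(BJ)/def2-SVP in the gas phase is 10.6 kcal/mol above the minimum at the reactant end of the path, with C5-N3 at 1.55 Å (bond order 0.92), C5-O2 at 2.21 Å (0.05). The point at 97% of that stretch is not the path's end: its energy stands 30.6 kcal/mol above the minimum at the product end of the path. The calculation gives a -20.0 kcal/mol reaction energy in electronic energy between the minima at the two ends of the path at B3LYP-D3(BJ)/def2-SVP in the gas phase.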